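Start with the groups around the reacting atoms, as drawn in `COC(OC)[C:8](=[O:9])[C:2]1=[C:5]([CH3:3])CCC1>>COC(OC)/[C:8]([OH:9])=[C:2]1\CCC[C:5]1=[CH2:3]`. C8 is a ketone carbon: it carries the carbonyl oxygen O9 and a carbon with two methoxy groups. C8 is also bonded to C2, and C2 is joined by a double bond to C5. C5 carries the methyl group, C3, and H3 is one of the hydrogens of that group. The ring in the drawing has five members.

Now compare the two sides of the arrow, and you can read off these changes. H3-C3 breaks and H3-O9 forms. C3-C5 rises to a double bond, and so does C2-C8. C5-C2 drops to a single bond, and C8-O9 does the same.

As drawn, from left to right, this step is a [1,5] sigmatropic shift of hydrogen from a methyl group, cis to the carbonyl group, to the oxygen of an enone or enal, giving a dienol.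

What would you expect from the structures alone? The forecaster reasoned that a carbonyl group was worth more than an enol hydroxyl, so the dienol should lie uphill of the ketone. The forecaster reasoned that the barrier should reflect that uphill balance and a carbon-hydrogen bond that it mistakenly took to be not especially activated; H3-C3 is in fact allylic and at the γ position of the enone. The forecaster inferred a late transition state from the same balance. It expected H3-C3 to change before H3-O9 along the path. The forecaster pictured one saddle and a single stage, with no intermediate.

Now you can walk along the path. For what comes next, here the level is B3LYP-D3(BJ)/def2-SVP in the gas phase, energies are told in electronic energy and a barrier is measured from the minimum at the reactant end of the path, save where something else is named. By bond order is meant the Wiberg bond order in the IAO basis, by charge the IAO charge.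

Keep your eye on H3 between O9 and C3: once 26% of the stretch of the path in which the bonds change lies behind, the electronic energy at B3LYP-D3(BJ)/def2-SVP in the gas phase has come to 22.3 kcal/mol above the minimum at the reactant end of the path; H3-O9 measures 1.48 Å (bond order 0.19), H3-C3 measures 1.20 Å (0.70).

How high is the top of the climb? The calculation gives a 31.7 kcal/mol barrier in electronic energy above the minimum at the reactant end of the path at ωB97M-V/def2-TZVP//B3LYP-D3(BJ)/def2-SVP in the gas phase, and beside it stands a 29.4 kcal/mol barrier in electronic energy above the minimum at the reactant end of the path at B3LYP-D3(BJ)/def2-SVP in the gas phase. The blind forecast of 38.0 kcal/mol for the barrier in electronic energy above the minimum at the reactant end of the path at B3LYP-D3(BJ)/def2-SVP in the gas phase turned out 8.6 kcal/mol too high.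

Where does the transition state lie? 40% of the stretch of the path in which the bonds change lies before the transition state. The blind forecast that the transition state would be late does not hold: early or late is judged here by the bond orders: on average the two forming and breaking bonds have come 55% of their way at the transition state (early under 40%, late over 60%), which makes it central; the place on the way, in per cent of the stretch, is a second measure.

Do H3-C3 and H3-O9 change together or one after the other? H3-C3 and H3-O9 are about equally far along at the transition state. Over the stretch as a whole, H3-C3 has made half of its change by 37% of the stretch of the path in which the bonds change, and H3-O9 has made half of its change by 39% of that stretch. The sequence: the blind forecast that H3-C3 would change before H3-O9 along the path stays open: the calculation does not settle it. On the profile as a whole, the forecast that the path would run in one stage holds: along the path the bonds change in one stage.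

Now look at H3 between O9 and C3 again: once 77% of the stretch of the path in which the bonds change lies behind, the electronic energy at B3LYP-D3(BJ)/def2-SVP in the gas phase has come to 20.2 kcal/mol above the minimum at the reactant end of the path; H3-O9 measures 0.99 Å (bond order 0.74), H3-C3 measures 1.79 Å (0.10).

The path goes on beyond the point at 77% of that stretch: the energy there is still 7.1 kcal/mol above the minimum at the product end of the path. The step has a reaction energy of 13.1 kcal/mol in electronic energy between the minima at the two ends of the path at B3LYP-D3(BJ)/def2-SVP in the gas phase.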